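The 4-bromophenyl member: `O=[C:6]1[CH2:9][C@H:4](c2ccc(Br)cc2)[O:3]1>>O=[C:6]=[O:3].Brc1ccc([CH:4]=[CH2:9])cc1`. The methyl member: `C[C@@H:4]1[CH2:9][C:6](=O)[O:3]1>>C[CH:4]=[CH2:9].O=[C:6]=[O:3]`. Taken from left to right as drawn, the one reaction is a loss of carbon dioxide from a beta-lactone ([2+2] cycloreversion to an alkene) and so is the other.

What stays the same in both reactions is the core: a single four-membered lactone ring on the left-hand side, and carbon dioxide plus an alkene on the right-hand side. The ring atoms, in order, are O3, C6, C9 and C4, and C6 also carries the carbonyl oxygen. On the right-hand side, C6, O3 and that carbonyl oxygen make up the carbon dioxide. C4 and C9 are the two carbons of the alkene, with C9 as the methylene end. The bonds that are gone are C9-C6 and C4-O3. O3-C6 rises to a double bond, and C9-C4 rises to a double bond. The one group that is changed is the substituent on C4: a 4-bromophenyl group in the 4-bromophenyl member, a methyl group in the methyl member. On the left-hand side it sits directly on C4, a ring carbon bonded to O3 and C9, and one of the atoms whose bonds change. On the right-hand side it sits on that same atom, now one end of the alkene double bond. The carbon dioxide carries no part of it.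

What is compared throughout is the electronic reaction energy at B3LYP-D3(BJ)/def2-SVP; lower means more negative or less positive, and a lower member is named only where the two differ by more than 1.0 kcal/mol; a reaction energy is, for both members, the difference between the separate, relaxed molecules of the two sides, left-hand side subtracted from right-hand side; reactants and products keep their gas-phase structures, and the solvent model is applied to these in a single-point calculation. In the gas phase the reaction energy of the 4-bromophenyl member is -11.7 kcal/mol and that of the methyl member -7.6 kcal/mol: the 4-bromophenyl member is lower in reaction energy by 4.1 kcal/mol. The reaction energies in a conductor-like polarizable continuum model of toluene are -10.3 kcal/mol (the 4-bromophenyl member) and -5.6 kcal/mol (the methyl member): a difference of 4.7 kcal/mol, and the 4-bromophenyl member lies lower. On paper, the methyl member's reaction forwards and the 4-bromophenyl member's backwards add up to an exchange, whose energy is the methyl member's reaction energy less the 4-bromophenyl member's. As the medium changes, the 4-bromophenyl member's reaction energy shifts by +1.4 kcal/mol, the methyl member's by +2.0 kcal/mol; that takes the difference from +4.1 kcal/mol to +4.7 kcal/mol: a change of 0.6 kcal/mol. For this class the count runs over 196 pairs, which draw on 106 reactions: the median shift of a reaction energy is 1.4 kcal/mol in size, the median change of a difference 0.3 kcal/mol; eight in ten differences change by 0.5 kcal/mol or less; a lower member is named in the gas phase in 140 pairs; in the conductor-like model of toluene that member stays lower in 133, gives way in none, and the call is too close in 7; this pair was itself counted. If the pair is a new one of this class, no correction is applied: the difference in the gas phase is taken over in the conductor-like model of toluene, and eight times out of ten that misses by 0.5 kcal/mol or less; the ranking is kept in 133 of 140 ranked pairs; one reaction energy alone shifts by 1.4 kcal/mol in the median, at least double the 0.3 kcal/mol of a difference; the accuracy of the continuum model is not what these counts test. Held against that rule, this pair's difference changes by 0.6 kcal/mol, outside the rule's 0.5 kcal/mol; the 4-bromophenyl member stays the lower member, in the gas phase and in the conductor-like model of toluene.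

How often such an estimate holds was counted on some computed cases of the class; for further cases it may hold less often.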